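`C=[C:8](N)[CH:2]1C=C[O+:9]=[C-:4]1`

Student: In this rearrangement the aminovinyl group ends up on a different ring carbon, so how does it get there, and what does the trip cost?

Start with the bonds that have to be made and broken. C4-C8 forms and C8-C2 breaks. That is the whole list of bonds that form or break, and you can read it straight off the labelled reaction, `C=[C:8](N)[CH:2]1C=C[O+:9]=[C-:4]1>>C=[C:8](N)[c:4]1[o:9]cc[cH:2]1`.

Now look at what surrounds those bonds. In the reactant `C=[C:8](N)[CH:2]1C=C[O+:9]=[C-:4]1`, C8 is the carbon of the side chain that carries the amino group and the terminal methylene end. It hangs on C2, a ring carbon that also bears a hydrogen. Next to C2 in the ring stands C4, drawn with a negative formal charge, and C4 is the neighbour of O9, drawn with a positive formal charge. In the product `C=[C:8](N)[c:4]1[o:9]cc[cH:2]1`, C8 is attached to C4, C2 keeps its hydrogen, and the formal charges are gone from the drawing. C2 and C4 are directly bonded, so C8 moves from one ring atom to the adjacent one. While it is on the way, C8, C2 and C4 are the three reacting atoms, and they form a ring of three atoms at the transition state.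

That leaves three open questions. How do the making of one bond and the breaking of the other relate along the path? Where on the path does the transition state lie? How high is the barrier?

Two conventions before any number. For the bonds, bond orders are Wiberg bond orders in the IAO basis and charges are IAO charges. For the energies, barriers are counted from the minimum at the reactant end of the path; unless something else is named they are given in electronic energy, in the gas phase, at B3LYP-D3(BJ)/def2-SVP.

Let us walk the path from the reactant end and keep an eye on C8 and its two ring partners. The thing to look at on the climb is the distance from C8 to each of them, along with the bond order of each contact. The calculation finds that 26% into the stretch of the path in which the bonds change, the electronic energy at B3LYP-D3(BJ)/def2-SVP in the gas phase stands at 11.8 kcal/mol above the minimum at the reactant end of the path; C4-C8 is 2.12 Å long (bond order 0.17), C8-C2 is 1.60 Å long (0.83).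

Next, the top of the path and its position. According to the calculation, the transition state lies at 43% of the stretch of the path in which the bonds change. The calculation gives for the climb a barrier of 17.2 kcal/mol in electronic energy above the minimum at the reactant end of the path at B3LYP-D3(BJ)/def2-SVP in the gas phase. A second level on the same geometries gives a barrier of 17.8 kcal/mol in electronic energy above the minimum at the reactant end of the path at ωB97M-V/def2-TZVP//B3LYP-D3(BJ)/def2-SVP in the gas phase.

Then your question about the sequence of the two events at C8. The calculation finds that along the path C4-C8 and C8-C2 change together.

Finally, go to the product end and look at the same two distances again, now with C8 at its new ring carbon. There, 97% into the stretch of the path in which the bonds change, the electronic energy at B3LYP-D3(BJ)/def2-SVP in the gas phase stands at -23.2 kcal/mol above the minimum at the reactant end of the path; C4-C8 is 1.51 Å long (bond order 0.99), C8-C2 is 2.28 Å long (0.04).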